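`[RhH2+:1]<-1<-2(<-[P:6](c3ccccc3)(CC[P:4]2(c2ccccc2)c2ccccc2)c2ccccc2)(<-[CH:2](=[CH2:3]1)[C@@H]1OC(=N[C@H]1CO)Cc1ccccc1)<-[OH]C`

A: Both sides of the step keep the phenyl groups on P4 and P6, the ethane bridge between those atoms, the other hydrogen on Rh1, and the ring holding oxygen and nitrogen with its benzyl and hydroxymethyl groups.

B: Then let us see what does change. `[RhH2+:1]<-1<-2(<-[P:6](c3ccccc3)(CC[P:4]2(c2ccccc2)c2ccccc2)c2ccccc2)(<-[CH:2](=[CH2:3]1)[C@@H]1OC(=N[C@H]1CO)Cc1ccccc1)<-[OH]C>>[RhH+:1]<-1([C@@H:2]([C@H]2[C@H](CO)N=C(O2)Cc2ccccc2)[CH3:3])(<-[OH]C)<-[P:4](c2ccccc2)(c2ccccc2)CC[P:6]1(c1ccccc1)c1ccccc1`

A: The change drawn is an insertion of an alkene into one rhodium-hydrogen bond of a cationic dihydride.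

B: What sits on the metal?

A: In the starting complex Rh1 bears bis(diphenylphosphino)ethane and methanol. The whole bears one positive charge in all, and the counterion was left out. The alkene also sits side-on at Rh1, with C2 carrying the ring and C3 at the terminal end.

B: Where do the numbers come from?

A: Structures and energies were produced by the neural network potential OrbMol v2. At the end, C2 sits on Rh1 as an alkyl carbon bearing the ring, and C3 is a methyl carbon.

B: A forecaster had the kind of step, the drawing and a short note on the start, and no number. It reasoned that Rh1 was an electron-poor cationic centre holding the alkene only weakly, and that the hydrogen on the metal would attack that polarised alkene readily. Finding the alkene already lined up with the Rh1-H1 bond, it saw little reorganisation ahead of the transfer, and it judged that the remaining hydrogen on the metal and a phosphorus arm would weaken the bonds involved. It pictured H1 going to the terminal carbon C3 while C2 stayed on the metal as a secondary alkyl carrying the ring, which added some strain, though the small, labile methanol could give way. The chelate, it reasoned, would keep the phosphorus arms from shifting much, and the ring's oxygen and nitrogen, unattached to the metal, would matter only modestly. It therefore forecast a small barrier and an early-to-middle saddle point, with H1 still firmly held by Rh1 and still far from C3.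

A: The alkene starts lined up with the bond from Rh1 to H1, so no turn is in the barrier. C3-H1 forms while Rh1-H1 and Rh1-C3 turn into an agostic contact.

B: How far does H1 leave the metal?

A: Rh1-H1 measures 1.64 Å at the saddle point, against 1.58 Å before the step and 1.86 Å after the step. On Rh1-H1 at the saddle the forecaster said 1.65 Å, which is 0.01 Å too long.

B: And its new partner?

A: C3-H1 is 1.19 Å after the step. The saddle-point length of C3-H1 is left out, as the method fixes it less well. Rh1-C3 is 2.26 Å before the step, 2.23 Å at the saddle point and 2.31 Å after the step. At the end H1 and C3 are held by Rh1 in an agostic contact, which the drawing does not show. At the transition state the angle Rh1-H1-C3 comes to about 90°; it is 69° before the step and 96° after the step.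

B: What happens along the carbon chain?

A: Before the step C2-C3 is 1.37 Å, at the saddle point 1.43 Å, after the step 1.50 Å. At the transition state Rh1-C2 is 2.11 Å, after the step 2.04 Å.

B: And the phosphorus arms?

A: Rh1-P6 moves from 2.37 Å through 2.31 Å in the transition state to 2.23 Å. Rh1-P4 passes from 2.27 Å through 2.32 Å in the transition state to 2.36 Å.

B: What about the energies?

A: OrbMol v2 was fitted to ωB97M-V/def2-TZVPD, and a small network trained at this level on similar steps corrected its electronic energies. Zero-point energy is left out of the electronic energies, and a hydrogen moves in this step. Gas-phase electronic energy is meant, measured from the starting form.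

B: What does the step cost?

A: The path crosses an activation barrier of 5.3 kcal/mol. The path began from one initial conformer. Forms with the ligands rearranged were not computed. The guess for the barrier, 7.0 kcal/mol, proved 1.7 kcal/mol too high.

B: And the end against the start?

A: The end minus the start comes to 0.4 kcal/mol, and the two count as level.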